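`O=[C:8]1[O:6][CH2:7][CH:5]=[CH:2][C@H:1]1C(F)F>>O=[C:8]=[O:6].FC(F)/[CH:1]=[CH:2]\[CH:5]=[CH2:7]`

`C[Si](C)(C)C[C@@H:1]1[CH:2]=[CH:5][CH2:7][O:6][C:8]1=O>>C[Si](C)(C)C/[CH:1]=[CH:2]\[CH:5]=[CH2:7].O=[C:8]=[O:6]`

One class holds both reactions shown: taken from left to right as drawn, either one is a retro-hetero-Diels-Alder loss of carbon dioxide from a 3,6-dihydro-2-pyranone to a diene.

Same in both: the left-hand side is one molecule, a six-membered ring built from C1, C2, C5, C7, O6 and C8, with C8 the carbonyl carbon. The right-hand side is two molecules, carbon dioxide and an open-chain diene. The bond changes are the same too, so I note them once. Two ring bonds break, C1-C8 and C7-O6. The ring is cut in two places: C8 with O6 and the carbonyl oxygen makes the carbon dioxide, and C1, C2, C5 and C7 make the chain. C2-C5 drops to a single bond. C1-C2 rises to a double bond, and so does C5-C7. O6-C8 rises to a double bond as well.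

The one change between the two is the group on C1: difluoromethyl in the difluoromethyl member, (trimethylsilyl)methyl in the (trimethylsilyl)methyl member. On the left-hand side it sits directly on C1, a ring atom whose bonds change. On the right-hand side it is on the same atom, now a chain end of the diene, opposite C7. In either group the atom bonded to C1 is a carbon, which bears the two fluorines in the difluoromethyl member and the silicon in the (trimethylsilyl)methyl member.

Structures are not part of the comparison: reactants and products are those of B3LYP-D3(BJ)/def2-SVP, and so are the harmonic frequencies; reaction energies are ranked with their signs, the more negative being the lower, and not ranked at 1.0 kcal/mol or less apart; right-hand side less left-hand side, taken between the separate, relaxed molecules of the two sides: that is either member's reaction energy; the four reaction energies are computed at B3LYP-D3(BJ)/def2-SVP for the gas phase; free energy is meant at 298.15 K, with each molecule as an ideal gas at 1 atm; two product molecules have more free motion than the one reactant had, and only the free energy counts that gain of entropy.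

The difluoromethyl member's reaction energy in electronic energy amounts to 3.4 kcal/mol, the (trimethylsilyl)methyl member's to -0.6 kcal/mol; the difference comes to 4.0 kcal/mol, and the lower value belongs to the (trimethylsilyl)methyl member.

In free energy the difluoromethyl member shows a reaction energy of -11.5 kcal/mol, the (trimethylsilyl)methyl member one of -15.5 kcal/mol; the (trimethylsilyl)methyl member's reaction energy is the lower of the two, by 4.0 kcal/mol.

On paper, the (trimethylsilyl)methyl member's reaction forwards and the difluoromethyl member's backwards add up to an exchange, whose energy is the (trimethylsilyl)methyl member's reaction energy less the difluoromethyl member's.

The step from electronic energy to free energy changes the reaction energy of the difluoromethyl member by -14.9 kcal/mol and that of the (trimethylsilyl)methyl member by -14.9 kcal/mol; the difference is -4.0 kcal/mol both times: unchanged to the tenth.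

From 247 reactions of this class 300 pairs were formed and counted: this change of the kind of energy shifts a reaction energy by 14.4 kcal/mol and the difference within a pair by 0.5 kcal/mol, median sizes; in eight pairs out of ten the difference changes by at most 1.2 kcal/mol; a lower member can be named in electronic energy in 215 pairs: in free energy the same member is lower in 176, the other in 1, and the call is too close in 38; this pair is part of that count.

If a further pair from the class is to be judged, take the difference as it stands in electronic energy and use that value in free energy: eight pairs out of ten stay within 1.2 kcal/mol; of the 215 ranked pairs the ranking survives in 176; one reaction energy alone shifts by 14.4 kcal/mol in the median, at least double the 0.5 kcal/mol of a difference; what is measured is the change of the kind of energy, not the error of the harmonic treatment.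

The rule holds exactly here: the difference is the same to the tenth at both settings; the (trimethylsilyl)methyl member stays the lower member, in electronic energy and in free energy.

How often such an estimate holds was counted on some computed cases of the class; for further cases it may hold less often.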